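Which bonds have to be made and broken in `CC(C)/[CH:2]=[S+:1]/[O-:5].c1csc([CH:8]=[CH2:9])c1>>CC(C)[C@H:2]1[S:1][O:5][C@@H:8](c2cccs2)[CH2:9]1`?

The step drawn here, read from left to right, is a 1,3-dipolar cycloaddition of a sulfine (a thiocarbonyl oxide) to an alkene.

This sulfine has two forms, and this step starts from the one with the larger group on carbon across from the oxygen; its barrier and reaction energy count from that form alone.

Two bonds form: C2-C9 and O5-C8. C2-S1 drops to a single bond, and C9-C8 drops to a single bond.

What does each molecule bring to these bonds? The sulfine `CC(C)/[CH:2]=[S+:1]/[O-:5]` is a chain of three atoms, C2, S1 and O5, with a formal positive charge on S1 and a formal negative charge on O5. C2 carries one hydrogen and the isopropyl group. The alkene `[CH2:9]=[CH:8]c1cccs1` offers C8 and C9. C8 carries one hydrogen and a thiophene ring, joined through the ring carbon next to sulfur, and C9 is a terminal methylene carbon.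

What is new in the product? `CC(C)[C@@H:2]1[CH2:9][C@H:8](c2cccs2)[O:5][S:1]1` is a five-membered ring that contains the S1-O5 link and closes through C2-C9 and O5-C8. The formal charges on S1 and O5 are gone, and C2 and C8 are now stereocentres.

Both barriers count from the separated molecules, at B3LYP-D3(BJ)/def2-SVP in the gas phase, with geometries and harmonic frequencies of that level; in this class two molecules meet at the saddle point.

The energy that vibrations keep at absolute zero, the zero-point energy, differs between starting point and saddle point: that difference is added to the electronic barrier.

+1.4 kcal/mol: that is the correction of this step, whose barrier is 3.6 kcal/mol in electronic energy and 5.0 kcal/mol with zero-point energy.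

Counted over 491 of the class's steps, the correction has a median of +1.5 kcal/mol; the middle four fifths reach from +1.3 kcal/mol to +1.8 kcal/mol; the step told here lies inside that range.

On a further step of the class add 1.5 kcal/mol to the electronic barrier and keep a margin of 0.3 kcal/mol: that held in at least four of five counted steps.

Here: 3.6 kcal/mol plus 1.5 kcal/mol makes 5.1 kcal/mol, against 5.0 kcal/mol computed: 0.1 kcal/mol apart, inside the margin. Oxidised sulfur needs a larger basis than def2-SVP. This step's electronic barrier is better taken from ωB97M-V/def2-TZVP, which on the same geometries gives 16.1 kcal/mol.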